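Structures come before anything else. Here is the step: `C[N+:8](=[CH2:1])[N-:2]C(=O)C(F)(F)F.[CH2:6]=[CH2:5]>>C[N:8]1[CH2:1][CH2:6][CH2:5][N:2]1C(=O)C(F)(F)F`.

C1 is a methylene end, double-bonded to N8. N8 carries a methyl group and the formal positive charge. N2 stands next to N8 with the formal negative charge, and N2 bears a carbonyl group that carries a trifluoromethyl group. The other molecule is `[CH2:6]=[CH2:5]`, and C6 and C5 bear only hydrogens.

As drawn, from left to right, this step is a 1,3-dipolar cycloaddition of an azomethine imine to an alkene.

Now I pair up the ends. C1 meets C6, and C1-C6 forms. N2 meets C5, and N2-C5 forms. That makes two new bonds. C1-N8 drops to a single bond. C6-C5 drops to a single bond as well. The product is `C[N:8]1[CH2:1][CH2:6][CH2:5][N:2]1C(=O)C(F)(F)F`, a five-membered ring made of N8, C1, C6, C5 and N2. N8 keeps its methyl group, and N2 keeps its carbonyl group. The drawing of the product shows no formal charges.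

So the bond changes are settled, and I turn to energies. How high is the saddle point on the way to this ring? What number does each level give for this one saddle point? And what does each level give for the whole step?

The geometries come from B3LYP-D3(BJ)/def2-SVP: the saddle point and the minima on both sides were optimised there. Every other level is a single point on those geometries. Here the level is B3LYP-D3(BJ)/def2-SVP in the gas phase, energies are told in electronic energy and a barrier is measured from the separated molecules, save where something else is named.

I start with the geometry's own level, which gives a barrier of 4.3 kcal/mol at B3LYP-D3(BJ)/def2-SVP in the gas phase, in electronic energy, above the separated molecules. The first single point gives a barrier of 10.4 kcal/mol at M06-2X/def2-TZVP//B3LYP-D3(BJ)/def2-SVP in the gas phase, in electronic energy, above the separated molecules. The second single point gives a barrier of 7.3 kcal/mol at ωB97X-D/def2-SVP//B3LYP-D3(BJ)/def2-SVP in the gas phase, in electronic energy, above the separated molecules.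

Now the whole step, from one side of the arrow to the other. I write down a reaction energy of -47.2 kcal/mol at B3LYP-D3(BJ)/def2-SVP in the gas phase, in electronic energy, between the separate, relaxed molecules of the two sides. Next I take a reaction energy of -46.1 kcal/mol at M06-2X/def2-TZVP//B3LYP-D3(BJ)/def2-SVP in the gas phase, in electronic energy, between the separate, relaxed molecules of the two sides. Then comes a reaction energy of -55.1 kcal/mol at ωB97X-D/def2-SVP//B3LYP-D3(BJ)/def2-SVP in the gas phase, in electronic energy, between the separate, relaxed molecules of the two sides.

That leaves the barriers, each set against the geometry's own level, in the same order. From B3LYP-D3(BJ)/def2-SVP to M06-2X/def2-TZVP//B3LYP-D3(BJ)/def2-SVP the barrier, counted from the separated molecules, rises by 6.1 kcal/mol; both barriers are in electronic energy in the gas phase. And from B3LYP-D3(BJ)/def2-SVP to ωB97X-D/def2-SVP//B3LYP-D3(BJ)/def2-SVP the barrier, counted from the separated molecules, rises by 3.0 kcal/mol; both barriers are in electronic energy in the gas phase.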